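`c1c([C@@H:4]2[N:7]([C:6](=[O:3])[c:1]3ccc(-c4c(cccc4)OC)c[cH:2]3)[C@@H:5](CC2)C(O)=O)c(ccc1)Cl`

C6-N7 is what moves here, the link between the carbonyl carbon and the ring nitrogen. I look at the whole molecule: `c1c([C@@H:4]2[N:7]([C:6](=[O:3])[c:1]3ccc(-c4c(cccc4)OC)c[cH:2]3)[C@@H:5](CC2)C(O)=O)c(ccc1)Cl`. No bond forms or breaks: this is a rotation around the bond from carbon to nitrogen in a tertiary amide. I read the neighbours: C6 carries O3 and the aryl ring at C1, and N7 sits in a saturated ring between C4, with its chlorophenyl group, and C5, with its carboxylic acid. Both energies and geometries are those of the neural network potential OrbMol v2. First comes the blind forecast, in my retelling.

The forecaster had the structures, the kind of step and a remark on the starting form, and no number. Turning the partial double bond at C6-N7 was taken to break the overlap of the nitrogen lone pair with the carbonyl, at the ordinary cost for a tertiary benzamide in the gas phase. The forecaster then brought that cost down: the aryl ring on C6 already donated into the carbonyl and weakened the amide resonance, and twisting relieved part of the strain that the substituted carbons C4 and C5 placed on the planar amide. At the transition state the forecaster pictured a pyramidal nitrogen whose lone pair no longer fed the carbonyl, with C6-N7 stretched to the length of a single bond between a carbonyl carbon and an amine nitrogen. The ends were judged to differ mainly through the acid on C5, out of reach of O3 at the start and beside it at the end, where its hydrogen could bond to the carbonyl oxygen. That was counted as a real gain in the gas phase, with nothing competing. The chlorophenyl group on C4 then rested against the benzoyl ring at little cost, and the end was forecast to lie below the start.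

Now I open the calculation. The measure is gas-phase electronic energy, from the starting minimum. I read off a barrier of 12.6 kcal/mol. The path was followed from one starting conformer. The end lies 3.8 kcal/mol below the start. The final form faces a barrier of 16.4 kcal/mol for the way back. For the barrier the guess stood at 13.5 kcal/mol, 0.9 kcal/mol too high. The forecast of -3.0 kcal/mol for the end minus the start was 0.8 kcal/mol too high. OrbMol v2 was trained to match ωB97M-V with def2-TZVPD. I turn to the bond itself. C6-N7 goes from 1.37 Å through 1.44 Å at the top of the barrier to 1.36 Å. The guess for the axis at the saddle point, 1.45 Å, turned out 0.01 Å too long. C6-O3 is 1.22 Å in the starting form, 1.21 Å at the top of the barrier and 1.22 Å in the final form. The angle sum at N7 moves from 353° through about 335° at the top of the barrier to 360°. Next I follow the atoms around the bond. In the starting form C4 stands on the side of O3, and in the final form C5 does. The dihedral angle O3-C6-N7-C4 runs from about -5° in the starting form to 63° at the top of the barrier and to about -165° in the final form. The torsion O3-C6-N7-C5 moves from about -150° through -62° at the top of the barrier to about 5°. At the top of the barrier both groups on N7 lean toward O3, one on each face of the carbonyl plane. Then I look at the aryl side. A turn about C1-C6 comes with the motion. The tilt about C1-C6, counted from flat, reads about 10° at the top of the barrier, against about 50° in the starting form and about 55° in the final form. C6-C1 moves from 1.50 Å in the starting form to 1.48 Å at the top of the barrier and to 1.49 Å in the final form. Only one of the two paths over the top was calculated.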